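Two groups stand out in the drawing of `Cl[C:5]1=[CH:3][CH:7]=[CH:6]C1.FC(F)(F)[CH:2]=[O:9]>>FC(F)(F)[C@H:2]1[C@H:6]2C[C@:5](Cl)([CH:3]=[CH:7]2)[O:9]1`: a chlorine atom on C5 and a trifluoromethyl group on C2. As drawn, from left to right, this step is a hetero-Diels-Alder reaction of a diene with a heterodienophile. The diene, `Cl[C:5]1=[CH:3][CH:7]=[CH:6]C1`, is a five-membered carbon ring with the double bonds C3-C5 and C6-C7, closed by a methylene carbon between C5 and C6. Its ends are C5, which bears the chlorine, and C6, which bears a hydrogen. The heterodienophile is trifluoroacetaldehyde, `[O:9]=[CH:2]C(F)(F)F`: C2 bears a hydrogen beside its trifluoromethyl group and is double-bonded to O9. Two bonds form, C6-C2 and C5-O9. C2-O9 drops to a single bond. C3-C5 and C6-C7 each drop to a single bond, and C7-C3 rises to a double bond. The product gains a ring through O9 and C2 across C5 and C6: C5 now bears both chlorine and O9, and C6 bears C2. At the saddle point the reacting atoms form a ring of six atoms, and the arrangement is exo, with the trifluoromethyl group as the reference group. In this class two molecules meet at the saddle point; level, geometries and harmonic frequencies: B3LYP-D3(BJ)/def2-SVP, gas phase; both barriers count from the separated molecules. The zero-point energy is the vibrational energy left at absolute zero; the saddle point's share less the starting point's is added to the electronic barrier. For this step the calculation gives 7.4 kcal/mol in electronic energy and 9.5 kcal/mol with zero-point energy: its correction is +2.1 kcal/mol. Counted over 630 of the class's steps, the correction has a median of +2.0 kcal/mol; the middle four fifths reach from +1.4 kcal/mol to +2.5 kcal/mol; the step told here lies inside that range. To estimate a further step of this class, add 2.0 kcal/mol to its electronic barrier and expect to be within 0.6 kcal/mol, as for at least four in five counted steps. The rule's answer for this step is 9.4 kcal/mol, the calculated barrier 9.5 kcal/mol; they part by 0.1 kcal/mol: inside the margin.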